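The groups on the reacting atoms can be read directly from the drawing `C/[N:3]=[CH:6]/[C:4](C1CCC1)=[C:1](/C)[CH3:9]>>C[NH:3]/[CH:6]=[C:4](/C1CCC1)[C:1](C)=[CH2:9]`. The nitrogen N3 carries a methyl group and stands in a double bond to C6, which bears one hydrogen. C6 is joined by a single bond to C4, and C4 carries a cyclobutyl group and stands in a double bond to C1. C1 carries two methyl groups; one of these is C9, and H9 is one of the three hydrogens on that carbon. The reactant is an imine whose carbon C6 is attached to a tetrasubstituted alkene, with N3, C6, C4 and C1 forming a chain of alternating double and single bonds. In the reaction, H9 passes from C9 to N3: H9-C9 breaks and H9-N3 forms. C9-C1 rises to a double bond, C4-C6 rises to a double bond, C1-C4 drops to a single bond and C6-N3 drops to a single bond. The product is a dienamine in which N3 bears the former H9 and C9 is a methylene end. The numbers of 38 reactions of our own computing, each, as drawn, a [1,5] sigmatropic shift of hydrogen from a methyl group, cis to the imine carbon and facing the lone pair of nitrogen, to the nitrogen of a 1-azadiene, giving a dienamine, stand together on a card (a summary in numbers, counted over reactions of one class) of this reaction's class; without exception they start from an aldimine of 3-methylbut-2-enal with a carbon group on nitrogen or an N-methyl aldimine of a 2-substituted 3-methylbut-2-enal. A barrier counts from the minimum at the reactant end of the path; all energies are electronic, at ωB97M-V/def2-TZVP//B3LYP-D3(BJ)/def2-SVP in the gas phase. The card's barriers have a median of 28.9 kcal/mol; eight of ten lie between 28.1 kcal/mol and 29.5 kcal/mol. For a member left out, the estimate by the others' median lies 0.5 kcal/mol from its calculated barrier on the mean; it comes within two kcal/mol for 100% of the members. This reaction's own estimate, made without it, is 29.0 kcal/mol. Computed for this reaction itself, the barrier is 27.7 kcal/mol. Among the card's barriers this one lies under the lower end of the span that holds eight of ten. Estimate and calculation lie 1.3 kcal/mol apart, the estimate too high; on the mean the card errs by 0.5 kcal/mol, so this miss is the larger. At the saddle point, H9-N3 spans 1.31 Å to 1.33 Å over the card's middle eight tenths, is estimated at 1.32 Å and calculated at 1.31 Å; H9-C9 spans 1.39 Å to 1.41 Å over the card's middle eight tenths, is estimated at 1.40 Å and calculated at 1.40 Å.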